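`C[c:8]1[n:5][cH:2][cH:10][n:11][n:4]1.C[C:3](CO)=[CH2:6]`

Two bonds have to be made, C8-C6 and C10-C3, in `C[c:8]1[n:5][cH:2][cH:10][n:11][n:4]1.C[C:3](CO)=[CH2:6]>>C[C@:8]12[N:5]=[CH:2][C@H:10]([N:11]=[N:4]1)[C@@:3](C)(CO)[CH2:6]2`. No bond has to break outright; every other bond that changes only changes its order. Take the partners one at a time. The triazine is a six-membered ring with C8, N5, C2, C10, N11 and N4 in that sequence, and C8 carries the methyl group. C2 and C10 each carry a hydrogen. C8 and C10 stand opposite each other in the ring: N5 and C2 make one path between them, N4 and N11 the other. The alkene has a methylene end, C6, and a substituted end, C3, which carries a methyl group and the hydroxymethyl group. The pairing as drawn is C6 on C8 and C3 on C10, so the methylene end goes to the ring carbon with the methyl group and the substituted end goes to the ring carbon with the hydrogen.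

Now walk round the ring. C8 takes C6 as a new neighbour and ends with four single bonds, to N4, N5, C6 and its methyl carbon, so C8-N4 and C8-N5 drop to single bonds. C10 takes C3 and ends bonded to N11, C2, C3 and its hydrogen, so N11-C10 and C2-C10 drop to single bonds. That leaves the two pairs in the middle of each path: N4-N11 rises to a double bond, and so does N5-C2. On the alkene side, C6-C3 drops to a single bond. The product is a bridged bicycle with C8 and C10 as bridgeheads and three bridges of two atoms each: N5 and C2, N4 and N11, C6 and C3. None of the changing bonds touches the hydroxymethyl group or either methyl group.

Energies are electronic, at B3LYP-D3(BJ)/def2-SVP; the barrier is counted from the complex of the two partners; each number in a solvent rests on single points at the gas-phase geometries and is set against the gas phase; 0.5 kcal/mol or less counts as about the same. In the calculation this step has a barrier of 26.2 kcal/mol in the gas phase. In the conductor-like model acetonitrile lowers the barrier by 0.3 kcal/mol and toluene lowers it by 0.2 kcal/mol: both count as about the same as in the gas phase. In SMD acetonitrile raises the barrier by 0.2 kcal/mol and toluene raises it by 0.7 kcal/mol: the first counts as about the same as in the gas phase. The two continuum models part most for toluene: SMD gives a barrier 0.9 kcal/mol higher than the conductor-like model. Charges are IAO charges. The labelled atoms are the ring atoms C8, N5, C2, C10, N11 and N4 of the triazine and the alkene carbons C3 and C6; at them C8-C6 and C10-C3 form, N4-N11 and N5-C2 rise to double bonds, and C8-N4, C8-N5, N11-C10, C2-C10 and C6-C3 drop to single bonds. At the transition state the labelled atoms bear about as much charge, signs aside, as at the reactant end of the path. Take 100 steps computed alike whose labelled atoms bear about as much charge, signs aside, at the transition state: acetonitrile in the conductor-like model lowers the barrier in 48 of them, leaves it about the same in 35 and raises it in 17; this step is among the 35 with about the same barrier; in SMD acetonitrile leaves this step's barrier about the same.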